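Bonds to make and break, reading off `FC(F)(F)[C:5]([CH:1]=[CH2:2])=[CH2:3].COC(=O)[C:8](Cl)=[CH2:4]>>COC(=O)[C@@:8]1(Cl)[CH2:2][CH:1]=[C:5](C(F)(F)F)[CH2:3][CH2:4]1`: C2-C8 and C3-C4 are the two new bonds. C1-C5 rises to a double bond, and C2-C1, C5-C3 and C8-C4 each drop to a single bond.

The left partner, `[CH2:2]=[CH:1][C:5](=[CH2:3])C(F)(F)F`, carries the trifluoromethyl group on C5, and C2 and C3 are its two methylene ends. The right partner, `[CH2:4]=[C:8](Cl)C(=O)OC`, has chlorine and the ester group on C8, and C4 is its methylene end. The product is `COC(=O)[C@@:8]1(Cl)[CH2:2][CH:1]=[C:5](C(F)(F)F)[CH2:3][CH2:4]1`. Going round its six-membered ring, the atoms run C8, C2, C1, C5, C3, C4. Chlorine and the ester group stay on C8, and the trifluoromethyl group stays on C5.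

As drawn, from left to right, this step is a Diels-Alder reaction.

The saddle point and the minima on both sides were optimised at B3LYP-D3(BJ)/def2-SVP, and I call that the geometry's own level. Every other level in these notes is a single point on those geometries. At the saddle point the reacting atoms form a ring of six atoms. The shape is endo and s-cis, with the methoxycarbonyl group as the reference group for endo.

What do I want to keep from this step? How high is the barrier at this one saddle point, and how far does that number differ from level to level? And what does the reaction energy come to at each of those levels?

The setting, unless another is named: electronic energy, B3LYP-D3(BJ)/def2-SVP, the gas phase, with a barrier measured from the separated molecules.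

Shifts come first, and the level with the same functional name as the geometry's own comes at the head of them. From B3LYP-D3(BJ)/def2-SVP to B3LYP-D3(BJ)/6-31G(d)//B3LYP-D3(BJ)/def2-SVP the barrier, counted from the separated molecules, moves by 0.3 kcal/mol: the two values count as about the same; both barriers are in electronic energy in the gas phase.

The next two levels share a functional name and differ in basis set. Here is one of the pair: from B3LYP-D3(BJ)/def2-SVP to M06-2X/6-311+G(d,p)//B3LYP-D3(BJ)/def2-SVP the barrier, counted from the separated molecules, rises by 5.6 kcal/mol; both barriers are in electronic energy in the gas phase. Here is its partner: from B3LYP-D3(BJ)/def2-SVP to M06-2X/def2-TZVP//B3LYP-D3(BJ)/def2-SVP the barrier, counted from the separated molecules, rises by 7.7 kcal/mol; both barriers are in electronic energy in the gas phase.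

The remaining two levels also share a functional name and differ in basis set. Taking the def2-SVP one of the pair, from B3LYP-D3(BJ)/def2-SVP to ωB97X-D/def2-SVP//B3LYP-D3(BJ)/def2-SVP the barrier, counted from the separated molecules, rises by 4.7 kcal/mol; both barriers are in electronic energy in the gas phase. Taking its partner, from B3LYP-D3(BJ)/def2-SVP to ωB97X-D/def2-TZVP//B3LYP-D3(BJ)/def2-SVP the barrier, counted from the separated molecules, rises by 8.9 kcal/mol; both barriers are in electronic energy in the gas phase.

Now the barriers themselves, in the same order of levels, with the geometry's own level at the front. For this saddle point, one set of structures, the saddle point and the minima on both sides as optimised at B3LYP-D3(BJ)/def2-SVP, gives a barrier in electronic energy above the separated molecules in the gas phase of 7.9 kcal/mol at B3LYP-D3(BJ)/def2-SVP, 8.2 kcal/mol at B3LYP-D3(BJ)/6-31G(d), 13.5 kcal/mol at M06-2X/6-311+G(d,p), 15.6 kcal/mol at M06-2X/def2-TZVP, 12.6 kcal/mol at ωB97X-D/def2-SVP and 16.8 kcal/mol at ωB97X-D/def2-TZVP.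

That leaves the two ends of the path, the separate reactants and the separate product, in the same order again. The calculation opens with a -52.5 kcal/mol reaction energy between the separate, relaxed molecules of the two sides, in electronic energy at B3LYP-D3(BJ)/def2-SVP in the gas phase. Next comes a -51.7 kcal/mol reaction energy between the separate, relaxed molecules of the two sides, in electronic energy at B3LYP-D3(BJ)/6-31G(d)//B3LYP-D3(BJ)/def2-SVP in the gas phase. The first shared-name pair brings a -53.3 kcal/mol reaction energy between the separate, relaxed molecules of the two sides, in electronic energy at M06-2X/6-311+G(d,p)//B3LYP-D3(BJ)/def2-SVP in the gas phase. Its partner brings a -49.8 kcal/mol reaction energy between the separate, relaxed molecules of the two sides, in electronic energy at M06-2X/def2-TZVP//B3LYP-D3(BJ)/def2-SVP in the gas phase. The remaining pair starts with a -59.3 kcal/mol reaction energy between the separate, relaxed molecules of the two sides, in electronic energy at ωB97X-D/def2-SVP//B3LYP-D3(BJ)/def2-SVP in the gas phase. Its partner closes the series with a -51.3 kcal/mol reaction energy between the separate, relaxed molecules of the two sides, in electronic energy at ωB97X-D/def2-TZVP//B3LYP-D3(BJ)/def2-SVP in the gas phase.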